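Exam question: what happens, bond by bond, along the path of the reaction `O=[c:4]1[o:7][n:9][c:1](-[c:5]2ccc(C(F)F)o2)[o:3]1>>O=[C:4]=[O:7].FC(F)c1cc[c:5]([N:9]=[C:1]=[O:3])o1`?

Answer: the reactant is a five-membered ring built from C4, O7, N9, C1 and O3. C4 carries a carbonyl oxygen outside the ring and is bonded to O7 and O3 inside it. O7 is bonded to N9, so the ring holds a nitrogen-oxygen bond. C1 is the ring carbon between N9 and O3. It carries the one substituent of the ring: a furan ring joined through its carbon C5, with a difluoromethyl group on the other carbon next to the furan oxygen.

As drawn, from left to right, this step is a loss of carbon dioxide from a dioxazolone to an isocyanate (the Lossen type).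

Comparing the two sides, C4-O3, N9-O7 and C5-C1 break, and C5-N9 forms. C4 leaves with O7 and its carbonyl oxygen as carbon dioxide, in which O7-C4 rises to a double bond. N9, C1 and O3 stay as the isocyanate group, in which C1-O3 rises to a double bond. C5 is bonded to C1 on the left of the arrow and to N9 on the right, so the furan ring changes its partner from carbon to nitrogen.

The bond orders are of Wiberg's kind, in the IAO basis. The setting, unless another is named: electronic energy, B3LYP-D3(BJ)/def2-SVP, the gas phase, with a barrier measured from the minimum at the reactant end of the path.

The bonds to watch along the path are C5-N9, the one that forms, and C5-C1, N9-O7 and C4-O3, the three that break. 2% into the stretch of the path in which the bonds change, the electronic energy at B3LYP-D3(BJ)/def2-SVP in the gas phase stands at 11.3 kcal/mol above the minimum at the reactant end of the path; C5-N9 is 2.35 Å long (bond order 0.02), C5-C1 is 1.48 Å long (1.00), N9-O7 is 1.46 Å long (0.95), C4-O3 is 1.53 Å long (0.82).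

Where does the transition state lie? The transition state lies at 34% of the stretch of the path in which the bonds change. The calculation finds a barrier that comes to 40.0 kcal/mol above the minimum at the reactant end of the path, in electronic energy at B3LYP-D3(BJ)/def2-SVP in the gas phase, and next to it a barrier that comes to 43.1 kcal/mol above the minimum at the reactant end of the path, in electronic energy at ωB97M-V/def2-TZVP//B3LYP-D3(BJ)/def2-SVP in the gas phase.

How far have the four bonds come there? Early or late is judged here by the bond orders: on average the four forming and breaking bonds have come 44% of their way at the transition state (early under 40%, late over 60%), which makes it central; the place on the way, in per cent of the stretch, is a second measure. The path runs in one stage.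

Do the bonds change together or one after the other? Along the path C5-N9 lags behind C4-O3, and along the path C5-C1 lags behind C4-O3. Likewise, along the path C5-N9 lags behind N9-O7, and along the path C5-C1 lags behind N9-O7.

At what place on the path is each of the four bonds midway through its change? C4-O3 is half changed at 19% of the stretch of the path in which the bonds change, and N9-O7 is half changed at 28% of that stretch. For the bonds at C5, C5-N9 is half changed at 57% of that stretch, and C5-C1 is half changed at 66% of that stretch.

The bonds to read at the next point are those at C5, namely C5-N9 and C5-C1. 74% into the stretch of the path in which the bonds change, the electronic energy at B3LYP-D3(BJ)/def2-SVP in the gas phase stands at 4.7 kcal/mol above the minimum at the reactant end of the path; C5-N9 is 1.51 Å long (bond order 0.83), C5-C1 is 1.68 Å long (0.41), N9-O7 is 2.53 Å long (0.01), C4-O3 is 2.46 Å long (0.02).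

From the point at 74% of that stretch the energy has 53.1 kcal/mol yet to fall to the minimum at the product end of the path. The step as a whole comes out at a reaction energy that comes to -48.4 kcal/mol between the minima at the two ends of the path, in electronic energy at B3LYP-D3(BJ)/def2-SVP in the gas phase.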